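In `[C@H]12OC(=N[C@@](c3c(ccc([c:4]3)N(C(c3ncc(C#N)cc3)=O)C[CH:9]=[CH2:2])F)(C#C)[C@H]1C2)N>>Fc1ccc2[c:4](c1[C@@]1([C@H]3C[C@H]3OC(N)=N1)C#C)[CH2:2][CH:9]CN2C(c1ccc(cn1)C#N)=O`, the radical carbon C4 sits in an aryl ring between two substituted ring carbons: one bears the amide nitrogen, and the other bears a quaternary ring carbon that also carries an ethynyl group. The amide nitrogen also carries a carbonyl group joined to a cyano-substituted pyridine ring, as well as an allyl group whose terminal methylene carbon C2 is double-bonded to C9. In the product C2-C4 is a new bond, C9-C2 turns into a single bond, and C9 bears the radical. As drawn, the step is a closure of a six-membered ring by an aryl radical onto an allyl group.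

The forecaster reasoned that the high reactivity of an aryl radical should give an early transition state with a long forming bond. It expected the ring constraint to make that bond shorter than in an unconstrained intermolecular case. The forecaster argued that reaching the far alkene carbon would be geometrically uncomfortable. It judged that the amide tether and the two flanking ring substituents would add to the barrier. It also expected that freezing the rotors of the allyl chain would add a free-energy cost.

The optimised reactant has C9-C2 at 1.32 Å at the reactant end. The transition state shows C2-C4 at 2.31 Å in the transition state and C9-C2 measuring 1.35 Å at the saddle. The product has C2-C4 of length 1.52 Å at the product end of the path and C9-C2 measuring 1.49 Å at the product end. For the forming bond, the blind guess of 2.30 Å for C2-C4 at the saddle is 0.01 Å shorter than the calculated value.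

Turning to the energies, barriers count from the minimum on the reactant side, in gas-phase free energy (298 K, 1 atm, Grimme's treatment of low modes). The origin of both energies and geometries is OrbMol v2, a neural network potential. The calculation yields a barrier of 6.2 kcal/mol. On the height of the climb, the blind guess of 9.0 kcal/mol for the barrier lies 2.8 kcal/mol over the calculated value. The step as a whole has a -31.5 kcal/mol reaction energy, between the path's two minima. The path was traced from a single initial conformer. The potential approximates ωB97M-V with def2-TZVPD.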